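`C[C:5](C)(C(=O)C(F)(F)F)[C:6](=O)[N:7]=[N+:3]=[N-:1]>>C[C:5](C)(C(=O)C(F)(F)F)[N:7]=[C:6]=O.[N:3]#[N:1]`

`CC(C)C[C:5](C)(C)[C:6](=O)[N:7]=[N+:3]=[N-:1]>>CC(C)C[C:5](C)(C)[N:7]=[C:6]=O.[N:3]#[N:1]`

Taken from left to right as drawn, each of the two reactions is a Curtius rearrangement.

What stays the same in the trifluoroacetyl member and the isobutyl member is the reacting unit. On the left-hand side of each stands one acyl azide, in which the carbonyl carbon C6 is bonded to the quaternary carbon C5 and to N7, the inner end of the azide chain of N7, N3 and N1. On the right-hand side of each stand two molecules: an isocyanate, with N7 bonded to C5 and to C6, and dinitrogen, made of N3 and N1. The right-hand side has one new bond, C5-N7. Two bonds of the left-hand side are gone: C5-C6 breaks and N7-N3 breaks. C6-N7, drawn single on the left-hand side, rises to a double bond, and N3-N1, drawn double there, rises to a triple bond. The one group that is changed is the group on C5: a trifluoroacetyl group in the trifluoroacetyl member, an isobutyl group in the isobutyl member. It sits directly on C5, an atom whose bonds change, on both sides of each reaction. Through C5 it is linked to C6 on the left-hand side and to N7 on the right-hand side.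

Structures are not part of the comparison: reactants and products are those of B3LYP-D3(BJ)/def2-SVP, and so are the harmonic frequencies; one definition serves both members: right-hand side less left-hand side, taken between the separate, relaxed molecules of the two sides; which member has the lower, that is the more negative, reaction energy is said only for differences above 1.0 kcal/mol; what is compared throughout is the reaction energy at B3LYP-D3(BJ)/def2-SVP in the gas phase; free energy is meant at 298.15 K, with each molecule as an ideal gas at 1 atm; both reactions split one molecule into two; the entropy gained with the new free motion enters only the free energy, with a minus sign. In electronic energy the reaction energy of the trifluoroacetyl member is -44.2 kcal/mol and that of the isobutyl member -44.9 kcal/mol; the two differ by 0.7 kcal/mol: too close to call. The trifluoroacetyl member has a reaction energy of -56.7 kcal/mol in free energy, the isobutyl member one of -58.1 kcal/mol: a difference of 1.4 kcal/mol, and the isobutyl member lies lower. On paper, the isobutyl member's reaction forwards and the trifluoroacetyl member's backwards add up to an exchange, whose energy is the isobutyl member's reaction energy less the trifluoroacetyl member's. The trifluoroacetyl member's reaction energy shifts by -12.5 kcal/mol between electronic energy and free energy; the isobutyl member's shifts by -13.2 kcal/mol; the difference was -0.7 kcal/mol and becomes -1.4 kcal/mol: a change of 0.7 kcal/mol. The count for this class covers 297 pairs built from 203 reactions: the median shift of a reaction energy is 12.7 kcal/mol in size, the median change of a difference 0.4 kcal/mol; eight in ten differences change by 0.8 kcal/mol or less; for the 148 pairs that can be ranked in electronic energy, the ranking in free energy is the same in 126, reversed in none and too close to call in 22; the pairs counted for the class include this pair. For one more pair from the class, the difference in free energy can be put equal to the one in electronic energy, a rule that is off by 0.8 kcal/mol or less eight times out of ten; in 126 of the 148 ranked pairs the lower member stays the same; a difference changes by 0.4 kcal/mol in the median, a reaction energy on its own shifts by 12.7 kcal/mol: at least twice as much; agreement between the two settings is counted; the accuracy of the harmonic treatment is a separate matter. Held against that rule, this pair's difference changes by 0.7 kcal/mol, within the rule's 0.8 kcal/mol; and a ranking is possible in free energy (the isobutyl member lower) but not in electronic energy.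

How often such an estimate holds was counted on some computed cases of the class; for further cases it may hold less often.

B3LYP-D3(BJ)/def2-SVP puts the electronic reaction energies too high: on the same geometries ωB97M-V/def2-TZVP gives -53.8 kcal/mol for the trifluoroacetyl member and -54.3 kcal/mol for the isobutyl member.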